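Which bonds change in the step `[Ni:4](<-[C:3]1N(CCN1c1c(C)cc(C)cc1C)c1c(cc(C)cc1C)C)([CH2:5][CH2:6]c1cccc(c1CNS(=O)(c1ccc(n1C)C#N)=O)F)[Br:2]>>[NiH:4]<-1(<-[C:3]2N(CCN2c2c(cc(cc2C)C)C)c2c(cc(C)cc2C)C)([Br:2])<-[CH:6](=[CH2:5]1)c1cccc(c1CNS(c1ccc(C#N)n1C)(=O)=O)F`? In the drawing Ni4-H6 forms, and C6-H6 breaks; C6 joins Ni4 as part of the bound alkene. In kind, the step is a beta-hydride elimination at nickel. What sits on the metal? At the start Ni4 holds a dimesityl imidazolidinylidene carbene and bromide. This is a single step of the cycle, from a complex taken as already formed. Now read the organic chain from the drawing: Ni4 is bonded to C5, C5 is bonded to C6, and C6 carries an aryl ring. That ring bears a fluorine and a methylene-linked sulfonamide, and the sulfonamide ends in a methylpyrrole with a cyano group. Both energies and geometries are those of OrbMol v2, which is a neural network potential. At the start H6 and C6 are held by Ni4 in an agostic contact that is not drawn.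

The forecaster was given the drawing, the kind of step, the method and a note on the starting form, and no number. The forecaster read the start as a neutral, three-coordinate nickel alkyl, with the agostic bond filling the remaining site. The forecaster reasoned that, as H6 already touched Ni4 and C6 already sat near the metal, no site had to open and the chain hardly had to turn, which left a short transfer of H6 across a four-membered ring and promised a small barrier. C6 was benzylic, and the forecaster took the aryl ring, conjugating with the forming alkene, to weaken C6-H6 and ease the saddle point further. The fluorine and the sulfonamide arm were judged to sit away from the moving hydrogen, though a contact between the arm and the metal or bromide might steady the start and add a little to the barrier. Against all this, the forecaster weighed that the hydride had to end near the strongly donating carbene, or else the ligands had to reorganise, and that the agostic bond at nickel was fairly strong, which argued for a real barrier rather than almost nothing. At the transition state, H6 was pictured as largely transferred, as nickel-hydrogen bonds are short and the metal is electron-poor, with Ni4-H6 a touch longer than in a terminal hydride.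

What did the calculation find? Begin with the carbon that loses H6. In the starting form C6-H6 is 1.23 Å, and Ni4-C6 is 2.11 Å in the starting form. The saddle-point length of C6-H6 is left out, as the method fixes it less well. How far has H6 travelled? In the starting form Ni4-H6 is 1.61 Å, at the top of the barrier 1.45 Å, in the final form 1.45 Å. The guess of 1.47 Å for Ni4-H6 in the transition state lay 0.02 Å too long. What happens along the chain? In the starting form Ni4-C5 is 1.89 Å, at the top of the barrier 2.00 Å, and C5-C6 is 1.47 Å in the starting form, 1.39 Å at the top of the barrier and 1.36 Å in the final form. What about the carbene and the bromide? In the starting form Ni4-C3 is 1.96 Å, at the top of the barrier 1.90 Å, in the final form 1.86 Å. Ni4-Br2 reads 2.36 Å at the top of the barrier, against 2.31 Å in the starting form and 2.39 Å in the final form. The angle C5-Ni4-Br2 reads 90° at the top of the barrier, against 93° in the starting form and 83° in the final form. Where do the ligands stand around the metal? At the start C5 stands across Ni4 from C3, at the end the former H6 from Br2; rearranged forms were not examined.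

And the energies? OrbMol v2 imitates ωB97M-V/def2-TZVPD, and a small network taught at this level on similar steps corrected its electronic energies. All three points were computed with paired spins, as a singlet. Counting starts at the starting minimum, in gas-phase electronic energy. The computation finds a 1.5 kcal/mol barrier. One initial conformer lies behind the barrier. The guess of 6.0 kcal/mol for the barrier proved 4.5 kcal/mol too high. Does the step run downhill? The end minus the start is -0.4 kcal/mol, too little to call one the lower. How far can you lean on these energies? In one direction, forward or back, the barrier is near the error of the method. What is missing from them? Zero-point energy is left out of the electronic energies, while a hydrogen moves in this step, and with zero-point energy the forward barrier lies under one kcal/mol.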